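The groups at the reacting atoms can be read straight off the drawing: `C[N+:5](=[CH2:6])[CH2-:7].C[C:9]#[CH:3]>>C[N:5]1[CH2:6][CH:3]=[C:9](C)[CH2:7]1`. The step drawn here, read from left to right, is a 1,3-dipolar cycloaddition of an azomethine ylide to an alkyne. On the left stands the ylide, `C[N+:5](=[CH2:6])[CH2-:7]`, a chain of three atoms, C6, N5 and C7, with a methyl group on the nitrogen in the middle. N5 carries the formal positive charge and is drawn with a double bond to C6 and a single bond to C7, which carries the formal negative charge. Both carbon ends are plain methylene ends, each with two hydrogens and no other substituent. The alkyne, `C[C:9]#[CH:3]`, has two different ends: C3 bears a hydrogen and C9 bears a methyl group. Every substituent on the reacting atoms of either partner is a methyl group or a hydrogen.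

Two bonds form, each joining a carbon end of the ylide to a carbon of the alkyne. The new bond C6-C3 links one methylene end to the alkyne carbon that bears the hydrogen, and the new bond C7-C9 links the other methylene end to the alkyne carbon that bears the methyl group. In the same step, C6-N5 drops to a single bond and C3-C9 drops from a triple to a double bond. The product, `C[N:5]1[CH2:6][CH:3]=[C:9](C)[CH2:7]1`, is a neutral ring of five atoms with no formal charges left: N5 bears its methyl group and two ring carbons, C6 and C7 are methylene groups, C3 keeps its hydrogen and C9 its methyl group.

Gas phase, electronic energies, barriers from the complex of the two partners; the geometries come from B3LYP-D3(BJ)/def2-SVP. At B3LYP-D3(BJ)/def2-SVP the saddle point lies 0.8 kcal/mol below the separated molecules and above the complex to which they first bind, 4.4 kcal/mol below them: the barriers here count from that complex. The depth of the complex is no sharp number here: in a double-zeta basis close partners borrow each other's basis functions, and that lowers both the complex and the transition state by a few kcal/mol against the separated molecules. From B3LYP-D3(BJ)/def2-SVP to ωB97M-V/def2-TZVP this step's barrier goes from 3.6 kcal/mol to 4.9 kcal/mol: by +1.3 kcal/mol. For that change the class's median is +1.1 kcal/mol over 137 steps computed alike; eight of ten lie between 0.0 kcal/mol and +1.7 kcal/mol; this step lies inside that span. A next step of this class computed alike: its barrier at B3LYP-D3(BJ)/def2-SVP plus the class's median, give or take 1.1 kcal/mol, is what to expect at ωB97M-V/def2-TZVP: it held in eight of ten or more of these steps. This step's own sum, 4.7 kcal/mol, misses its barrier at ωB97M-V/def2-TZVP by 0.2 kcal/mol: within the allowance; taken as it is, the barrier at B3LYP-D3(BJ)/def2-SVP misses that at ωB97M-V/def2-TZVP by 1.3 kcal/mol; this step is itself among the 137 steps counted.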